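The drawn structures of `C1CCCCC(C1)N1C(C[C@H](C1)C(N(c1cc(-c2ccccc2)c(O)c([c:1]1)-c1ccccc1)C[CH:6]=[CH2:2])=O)=O>>c1(-c2ccccc2)c(c(-c2ccccc2)cc2[c:1]1[CH2:2][CH:6]CN2C(=O)[C@@H]1CC(N(C2CCCCCC2)C1)=O)O` place C1, the aryl radical carbon, between a ring carbon that bears a phenyl group and a ring carbon that bears the amide nitrogen. The same aromatic ring carries a hydroxyl group and a second phenyl group. The amide nitrogen also holds the allyl group, in which a methylene group links nitrogen to C6, and C6 is double-bonded to the terminal carbon C2, which bears two hydrogens. The acyl side of the amide is a lactam ring with a cycloheptyl group on its nitrogen. In kind, the step is a closure of a six-membered ring by an aryl radical on an allyl group. C2-C1 forms as the one new bond, C2-C6 becomes a single bond, and in the product the unpaired electron stands on C6. The tether from C1 to C6 runs through the ring carbon bearing nitrogen, the nitrogen itself and the methylene group. Two questions about geometry come next: how far apart are C2 and C1 in the transition structure, and how much has the allyl double bond stretched there? The calculation shows C2-C1 at 2.33 Å at the transition state, with C2-C6 measuring 1.35 Å at the saddle point. Those lengths stand beside C2-C6 at 1.32 Å at the path's start and a C2-C6 distance of 1.49 Å at the product end, and beside C2-C1 of length 1.51 Å in the path's last minimum. How high does the barrier lie, and where does the step come out in energy? OrbMol v2 (a neural network potential) yielded the energies and geometries. For the energies, numbers mean gas-phase electronic energy, measured from the minimum on the reactant side. The ring closure has a barrier that comes to 4.3 kcal/mol. For the step as a whole, the computation gives a reaction energy of -38.1 kcal/mol from one end of the path to the other. The path was followed from a single initial conformer. The potential aims to copy ωB97M-V in def2-TZVPD.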